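On seeing the structures, the forecaster thought of the tetrazole ring as well stabilised and costly to break. The step as drawn is `CCC(=O)c1ccc(-[c:7]2[n:3][n:5][n:1](C)[n:8]2)cc1>>CCC(=O)c1ccc([C:7]#[N+:8][N-:1]C)cc1.[N:3]#[N:5]`. As drawn, from left to right, this step is a loss of dinitrogen from a 2,5-disubstituted tetrazole to a nitrile imine. The five-membered ring runs through C7, N3, N5, N1 and N8 and back to C7. The aryl ring with its propanoyl group stands on C7, and a methyl group stands on N1. C7-N3 and N1-N5 break, N3 and N5 leave as dinitrogen, and C7, N8 and N1 remain in the nitrile imine.

What barrier should such a step have? The forecaster reasoned that dinitrogen is a very stable product. It expected the nitrile imine to be a high-energy dipole. The forecaster assumed the aryl group would ease the step slightly through conjugation. It expected the propanoyl group's share of that help to stay weak because the phenyl ring stands in between. The forecaster concluded that the step should need strong heating.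

How should the two breaking bonds look at the saddle point? The forecaster reasoned that C7-N3 should be the stronger bond. It thought the aryl group should delay the rupture of that bond. The forecaster reasoned that cleavage of N1-N5 should generate the nascent dinitrogen unit.

Where should the transition state lie along the path? The forecaster pictured both bonds as partly stretched. It expected the ring to have lost its stabilisation before the triple bonds of the products were formed. The forecaster concluded that the transition state should be central.

How high is the climb, then? The level is ωB97X-D/def2-TZVP//B3LYP-D3(BJ)/def2-SVP in the gas phase and the energies are given in free energy (low modes after Grimme, 1 atm), unless something else is named; a barrier is counted from the reactant at its lowest located minimum. For the overall step the calculation gives a reaction energy in free energy (low modes after Grimme, 1 atm) between the separate, relaxed molecules of the two sides at ωB97X-D/def2-TZVP//B3LYP-D3(BJ)/def2-SVP in the gas phase that comes to 11.9 kcal/mol. The path has a single stage, and its saddle point carries a single imaginary frequency of 408i cm-1. The climb to it comes out as a 47.5 kcal/mol barrier in free energy (low modes after Grimme, 1 atm) above the reactant at its lowest located minimum at ωB97X-D/def2-TZVP//B3LYP-D3(BJ)/def2-SVP in the gas phase. The blind forecast of 42.0 kcal/mol for the barrier in free energy (low modes after Grimme, 1 atm) above the reactant at its lowest located minimum at ωB97X-D/def2-TZVP//B3LYP-D3(BJ)/def2-SVP in the gas phase lies 5.5 kcal/mol under the calculated value.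

What becomes of the bond to the aryl-bearing carbon? The optimised structures have C7-N3 measuring 1.36 Å at the reactant end of the path and C7-N3 measuring 1.82 Å at the transition state. The forecast of 2.02 Å for C7-N3 is 0.20 Å longer than the calculated value.

The nitrogen-nitrogen bond in the ring is the next question. Along the path stand N1-N5 measuring 1.33 Å at the reactant end of the path and N1-N5 measuring 2.19 Å at the transition state. The forecast of 1.90 Å for N1-N5 is 0.29 Å shorter than the calculated value.

What motion carries the molecule across the saddle? C7-N3 makes up 83% of the stretching of the two breaking bonds in the imaginary mode, and N1-N5 makes up 17% of the stretching of the two breaking bonds in the imaginary mode.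

What do the electrons do? Bond orders are Wiberg bond orders in the IAO basis and charges are IAO charges, at B3LYP-D3(BJ)/def2-SVP. The breaking bonds show a bond order of 0.50 for C7-N3 at the transition state and a bond order of 0.31 for N1-N5. The bonds that stay show a bond order of 1.83 for C7-N8 and a bond order of 2.54 for N5-N3. The calculation sets a charge of 0.15 e on N1 at the reactant end of the path beside a charge of -0.17 e on N1 at the transition state.

One question remains, the position of the saddle point on the path. C7-N3 has covered 63% of the way to its product bond order, and N1-N5 has covered 76% of the way to its product bond order. On average the two breaking bonds stand at 70% of their change in bond order. The blind forecast that the transition state would be central does not hold: the saddle point is late.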